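`Fc1c(F)c(F)c(/[C:7]([CH:4]=[CH2:1])=[CH:8]/[CH:6]=[CH:2]\[CH3:3])c(F)c1F>>Fc1c(F)c(F)c([C:7](=[CH:4]/[CH3:1])/[CH:8]=[CH:6]\[CH:2]=[CH2:3])c(F)c1F`

`CC(C)(C)O/[C:7]([CH:4]=[CH2:1])=[CH:8]/[CH:6]=[CH:2]\[CH3:3]>>CC(C)(C)O[C:7](=[CH:4]/[CH3:1])/[CH:8]=[CH:6]\[CH:2]=[CH2:3]`

The pair shown is made of two reactions of a single class: from left to right as drawn, a [1,7]-sigmatropic hydrogen shift each time.

One group is changed between the two structures: the pentafluorophenyl member carries a pentafluorophenyl ring on C7, joined through a ring carbon, and the tert-butoxy member carries a tert-butoxy group on C7, joined through its oxygen. Each left-hand side is an open chain of seven carbons, read as C1, C4, C7, C8, C6, C2, C3, with three double bonds along it, a methylene end at C1 and a methyl end at C3. Each right-hand side is a chain of those seven carbons with three double bonds, now with a methyl end at C1 and a methylene end at C3. Both reactions change the same bonds. H3-C1 forms, a bond that the left-hand side does not have, and H3-C3 breaks, a bond that the right-hand side does not have. C3-C2 rises to a double bond, C6-C8 rises to a double bond, and C7-C4 rises to a double bond. C2-C6 drops to a single bond, C8-C7 drops to a single bond, and C4-C1 drops to a single bond. No bond inside either group changes as drawn. On each side the group stands on C7, an atom that carries two of the changing bonds, C7-C4 and C8-C7. Along the chain, C7 lies two bonds from C1 and four bonds from C3.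

What is compared throughout is the electronic reaction energy at B3LYP-D3(BJ)/def2-SVP; the structures of reactants and products were optimised once, in the gas phase, and both media use them; a difference of 1.0 kcal/mol or less is too close to call; above that, the lower reaction energy is the more negative or less positive one; for both members the reaction energy is taken between the reactant and the product, each at its lowest located minimum, right-hand side less left-hand side.

The reaction energies in the gas phase are 2.3 kcal/mol (the pentafluorophenyl member) and 0.9 kcal/mol (the tert-butoxy member); the difference comes to 1.4 kcal/mol, and the lower value belongs to the tert-butoxy member.

For the reaction energy in a conductor-like polarizable continuum model of acetonitrile the calculation returns 3.3 kcal/mol for the pentafluorophenyl member and 1.4 kcal/mol for the tert-butoxy member: a difference of 1.9 kcal/mol, and the tert-butoxy member lies lower.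

The difference, the tert-butoxy member's reaction energy less the pentafluorophenyl member's, is what a formal exchange would cost or give: the tert-butoxy member's reaction forwards together with the pentafluorophenyl member's backwards.

On going from the gas phase to the conductor-like model of acetonitrile the reaction energy of the pentafluorophenyl member shifts by +1.0 kcal/mol, the one of the tert-butoxy member by +0.5 kcal/mol; with its sign, the difference is -1.4 kcal/mol before and -1.9 kcal/mol after the change, 0.5 kcal/mol apart.

The count for this class covers 140 pairs built from 63 reactions: this change of medium shifts a reaction energy by 0.2 kcal/mol and the difference within a pair by 0.2 kcal/mol, median sizes; in eight pairs out of ten the difference changes by at most 0.6 kcal/mol; 90 pairs can be ranked in the gas phase, and in the conductor-like model of acetonitrile the ranking is unchanged in 87, reversed in none and lost, as too close, in 3; this pair is part of that count.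

For a pair of the class that was not counted, take the difference in the conductor-like model of acetonitrile to be its value in the gas phase: within 0.6 kcal/mol of that value eight times out of ten; the lower member stays the lower in 87 of 90 pairs that can be ranked; here the difference is no steadier than a single reaction energy, whose median shift is 0.2 kcal/mol against 0.2 kcal/mol; the 0.6 kcal/mol reflects how the differences scatter, not how accurate the continuum model is.

The rule, applied to this pair, misses by 0.5 kcal/mol, within the 0.6 kcal/mol allowed; in the gas phase as in the conductor-like model of acetonitrile, the lower reaction energy belongs to the tert-butoxy member.

How often such an estimate holds was counted on some computed cases of the class; for further cases it may hold less often.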